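The page shows `C=C[N:5]=[N+:6]=[N-:7].Brc1ccc([C:9]#[CH:4])cc1>>C=C[n:5]1[n:6][n:7][c:9](-c2ccc(Br)cc2)[cH:4]1`. The first thought of the forecaster was that the azide would add across the triple bond and close a ring in one event.

As drawn, from left to right, this step is a 1,3-dipolar cycloaddition of an azide to an alkyne.

Partner A is `C=C[N:5]=[N+:6]=[N-:7]`, which bears N5, N6 and N7, and partner B is `[CH:4]#[C:9]c1ccc(Br)cc1`, which bears C4 and C9.

I read the drawing before going on. N5 and N7 are the two ends of the azide chain, and N6 is its middle atom. N5 carries the vinyl group. C4 and C9 are the two ends of the triple bond. C9 carries the bromophenyl ring, and C4 carries a hydrogen. Two bonds form, N5-C4 and N7-C9. Each end of the chain meets one end of the triple bond. The product ring has five atoms.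

Now I follow the reasoning on the geometry. The forecaster reasoned that the group on C9 would hold N7-C9 back. N5-C4 should then be the shorter of the two at the transition state. Both should still be some distance from their final ring lengths. The forecaster guessed a length for each bond on that footing. It pictured the alkyne as already bent and the azide as bending toward the ring shape. It concluded that such a transition state would be central.

Then I take the reasoning on the barrier. The forecaster argued that two closed-shell pi systems would have to distort before bonding paid off. It expected the aryl alkyne to offer small electronic help. It reasoned that bringing two molecules together should add a free-energy penalty on top. It assumed that the chosen method would lean slightly high. The forecaster concluded with one figure for the free-energy barrier.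

I leave the forecast as it stands and turn to the calculation, one item at a time.

I begin with N5-C4. The optimised structure has N5-C4 measuring 2.17 Å at the transition state. The forecast of 2.17 Å for N5-C4 turned out exactly right, which counts as a hit.

Then I take the other forming bond. Here the geometry shows N7-C9 measuring 2.23 Å. The forecast of 2.28 Å for N7-C9 turned out 0.05 Å too long, which counts as a hit.

I follow both bonds to the finished ring. The path ends with N5-C4 measuring 1.36 Å at the product end of the path and N7-C9 measuring 1.37 Å.

How far have the bonds come at the saddle point? Bond orders are Wiberg bond orders in the IAO basis and charges are IAO charges, at B3LYP-D3(BJ)/def2-SVP. The two forming bonds stand at a bond order of 0.28 for N5-C4 at the transition state and a bond order of 0.27 for N7-C9. Two other bonds belong here, with a bond order of 2.14 for N6-N7 and a bond order of 2.49 for C4-C9. I turn the forming bonds into progress. N5-C4 has covered 23% of the way to its product bond order, and N7-C9 has covered 21% of the way to its product bond order. I want one figure for the pair, and here it is: the two forming bonds have made 22% of their change in bond order on average. On the position of the transition state, the blind forecast that the transition state would be central does not hold: the transition state is early.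

Next I look at the motion across the saddle point. The structure has a single imaginary frequency of 371i cm-1. N5-C4 makes up 35% of the stretching of the two forming bonds in the imaginary mode, and N7-C9 makes up 65% of the stretching of the two forming bonds in the imaginary mode. I also trace the pair along the whole path. Along the path N5-C4 and N7-C9 change together.

Now I am ready for energies. What follows is free energy (low modes after Grimme, 1 atm) at ωB97X-D/def2-TZVP on geometries from B3LYP-D3(BJ)/def2-SVP in the gas phase, with each barrier counted from the separated molecules, wherever nothing else is named. For the step from end to end, the calculation has a -53.6 kcal/mol reaction energy between the separate, relaxed molecules of the two sides, in free energy (low modes after Grimme, 1 atm) at ωB97X-D/def2-TZVP//B3LYP-D3(BJ)/def2-SVP in the gas phase.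

I check the frontier orbitals of the two partners before I go up to the saddle point. The gap from the HOMO of partner A to the LUMO of partner B at B3LYP-D3(BJ)/def2-SVP, 5.3 eV, and the gap from the HOMO of partner B to the LUMO of partner A at B3LYP-D3(BJ)/def2-SVP, 5.4 eV, are about the same.

What does it cost to reach the saddle point? I start with the shapes. The electronic distortion energy of partner A at B3LYP-D3(BJ)/def2-SVP in the gas phase, 17.7 kcal/mol, is larger than that of partner B, 9.1 kcal/mol. Set against that stands an electronic interaction energy of -11.7 kcal/mol between the two distorted partners at the transition state at B3LYP-D3(BJ)/def2-SVP in the gas phase. In electronic energy the climb comes out as a 15.2 kcal/mol barrier above the separated molecules, in electronic energy at B3LYP-D3(BJ)/def2-SVP in the gas phase.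

One number remains, the one I came for. The calculation gives a 36.4 kcal/mol barrier above the separated molecules, in free energy (low modes after Grimme, 1 atm) at ωB97X-D/def2-TZVP//B3LYP-D3(BJ)/def2-SVP in the gas phase. The blind forecast of 37.0 kcal/mol for the barrier in free energy (low modes after Grimme, 1 atm) above the separated molecules at ωB97X-D/def2-TZVP//B3LYP-D3(BJ)/def2-SVP in the gas phase turned out 0.6 kcal/mol too high, which counts as a hit.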